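I start with the drawing. `FC(F)(F)c1cccc([N:1]=[N+:8]=[N-:4])c1` has an aromatic ring on N1, and that ring carries a trifluoromethyl group meta to N1. N8 sits in the middle of the nitrogen chain, and N4 is the terminal nitrogen, with nothing else on it. In `CO[C:5](C)=[CH2:6]`, C5 carries a methoxy group and a methyl group, and C6 is a methylene end. The whole change is `FC(F)(F)c1cccc([N:1]=[N+:8]=[N-:4])c1.CO[C:5](C)=[CH2:6]>>CO[C@@:5]1(C)[N:4]=[N:8][N:1](c2cccc(C(F)(F)F)c2)[CH2:6]1`.

The step drawn here, read from left to right, is a 1,3-dipolar cycloaddition of an azide to an alkene.

Now I read the bonds. N1-C6 is a new bond. N4-C5 is a new bond. C6-C5 drops to a single bond, and N1-N8 drops to a single bond. The product holds a ring of five atoms: C5, N4, N8, N1 and C6. C5 keeps its methoxy and methyl groups, and N1 keeps its aromatic ring.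

One saddle point lies between these two ends. How high is it? Which number do I call the barrier? How far does that number move with the method? And with the medium? I need a convention. Energies are given in electronic energy at ωB97M-V/def2-TZVP//B3LYP-D3(BJ)/def2-SVP in the gas phase and a barrier is counted from the separated molecules, unless something else is named. The calculation arrives at a barrier of 26.7 kcal/mol at ωB97M-V/def2-TZVP//B3LYP-D3(BJ)/def2-SVP in the gas phase, in electronic energy, above the separated molecules.

I keep the same structures and change the method alone. The barrier in electronic energy above the separated molecules in the gas phase, always with the saddle point and the minima on both sides as optimised at B3LYP-D3(BJ)/def2-SVP, comes to 19.5 kcal/mol at B3LYP-D3(BJ)/def2-SVP, 24.7 kcal/mol at B3LYP/6-31G(d), 24.5 kcal/mol at ωB97X-D/def2-SVP, 28.4 kcal/mol at ωB97X-D/def2-TZVP and 26.7 kcal/mol at ωB97M-V/def2-TZVP. I measure each shift from the level that made the geometries. In electronic energy in the gas phase, the change from B3LYP-D3(BJ)/def2-SVP to B3LYP/6-31G(d)//B3LYP-D3(BJ)/def2-SVP raises the barrier, counted from the separated molecules, by 5.2 kcal/mol. I move on: in electronic energy in the gas phase, the change from B3LYP-D3(BJ)/def2-SVP to ωB97X-D/def2-SVP//B3LYP-D3(BJ)/def2-SVP raises the barrier, counted from the separated molecules, by 5.0 kcal/mol. Then, in electronic energy in the gas phase, the change from B3LYP-D3(BJ)/def2-SVP to ωB97X-D/def2-TZVP//B3LYP-D3(BJ)/def2-SVP raises the barrier, counted from the separated molecules, by 8.9 kcal/mol.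

Two media remain, each with two models. At B3LYP-D3(BJ)/def2-SVP, in electronic energy, a conductor-like polarizable continuum model of acetonitrile in place of the gas phase raises the barrier, counted from the separated molecules, by 1.1 kcal/mol. With the other model, at B3LYP-D3(BJ)/def2-SVP, in electronic energy, the SMD (solvation model based on density) continuum model of acetonitrile in place of the gas phase moves the barrier, counted from the separated molecules, by 0.4 kcal/mol: the two values count as about the same. For the second medium, at B3LYP-D3(BJ)/def2-SVP, in electronic energy, a conductor-like polarizable continuum model of toluene in place of the gas phase moves the barrier, counted from the separated molecules, by 0.7 kcal/mol: the two values count as about the same. With its other model, at B3LYP-D3(BJ)/def2-SVP, in electronic energy, the SMD (solvation model based on density) continuum model of toluene in place of the gas phase moves the barrier, counted from the separated molecules, by 0.9 kcal/mol: the two values count as about the same.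

That leaves the question of where the step leads. The step ends with a -26.6 kcal/mol reaction energy at ωB97M-V/def2-TZVP//B3LYP-D3(BJ)/def2-SVP in the gas phase, in electronic energy, between the minima at the two ends of the path. The same path has a -20.2 kcal/mol reaction energy at B3LYP-D3(BJ)/def2-SVP in the gas phase, in electronic energy, between the minima at the two ends of the path.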